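Two ketenes meet in this step, and each carries its substituent on the outer carbon of its cumulated chain. In the ketene `CC(C)C=[C:5]=[O:9]` an isopropyl group and one hydrogen stand on the outer carbon. That carbon is double-bonded to C5, and C5 is double-bonded to O9. In the ketene `O=[C:3]=[CH:1]C(F)(F)F` a trifluoromethyl group and one hydrogen stand on C1, C1 is double-bonded to C3, and C3 is double-bonded to an oxygen that bears no label. C5 and C3 are thus the central carbons of the two chains, each with two double bonds and no substituent of its own. The product as drawn is `CC(C)/C=[C:5]1\[O:9][C:3](=O)[C@H:1]1C(F)(F)F`. It has a four-membered ring with one oxygen and three carbons. Walking round that ring leads from C5 to O9, on to C3, on to C1 and back to C5. Each ketene contributes two adjacent ring atoms: C5 and O9 come from the isopropyl partner, C1 and C3 from the trifluoromethyl partner. Reading the drawn structures against each other gives the bond changes. C1-C5 forms and joins the two carbon frameworks. C3-O9 forms and closes the ring through oxygen. C1-C3 drops to a single bond, and C5-O9 drops to a single bond. Outside the ring, C3 keeps its double bond to the unlabelled oxygen, and C5 keeps its double bond to the carbon bearing the isopropyl group. C1 now holds four different groups and is drawn as a stereocentre. All four bond changes belong to the same step, with one saddle point between the complex of the two ketenes and the product.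

No structure was relaxed in a solvent: each number there rests on single points at the gas-phase geometries and is set against the gas phase; energies are electronic, at B3LYP-D3(BJ)/def2-SVP, the barrier counted from the complex of the two partners; 0.5 kcal/mol or less counts as about the same. The calculation gives this step a barrier of 30.3 kcal/mol in the gas phase. In the conductor-like model acetonitrile lowers the barrier by 3.0 kcal/mol and toluene lowers it by 1.6 kcal/mol. In SMD acetonitrile lowers the barrier by 2.8 kcal/mol and toluene lowers it by 1.2 kcal/mol. Which of the two continuum models is used, the conductor-like one or SMD, moves the barrier by no more than 0.5 kcal/mol for either solvent. Charges are IAO charges. The labelled atoms are C1 and C3 of the trifluoromethyl partner and C5 and O9 of the isopropyl partner; C1-C5 and C3-O9 form at them, and C1-C3 and C5-O9 each drop to a single bond. Signs aside, the labelled atoms bear about as much charge at the transition state as at the reactant end of the path. Take 100 steps computed alike whose labelled atoms bear about as much charge, signs aside, at the transition state: acetonitrile in the conductor-like model lowers the barrier in 51 of them, leaves it about the same in 33 and raises it in 16; this step is among the 51 with the lower barrier; in SMD acetonitrile lowers this step's barrier.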